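Look at the drawing with me: `Fc1ccc(/[CH:3]=[CH:4]/[CH2:9][B:1](F)F)cc1>>Fc1ccc([C@H:3]([B:1](F)F)[CH:4]=[CH2:9])cc1`. On the left, B1 carries two fluorine atoms and sits on the methylene carbon C9. C9 is joined to C4, C4 is double-bonded to C3, and C3 bears the fluorophenyl ring and one hydrogen. On the right, B1 sits on C3, beside that ring, and C9 has become a methylene end. So B1-C3 forms and B1-C9 breaks; C9-C4 rises to a double bond and C4-C3 drops to a single bond. The step drawn here, read from left to right, is a 1,3-borotropic shift of an allylboron compound.

What is open, then? How high is the saddle point between these two structures, and which of several correct numbers deserves the name barrier?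

You need a convention for any energy: unless the sentence names something else, read every energy as electronic energy at ωB97M-V/def2-TZVP on geometries from B3LYP-D3(BJ)/def2-SVP in the gas phase and every barrier as measured from the reactant at its lowest located minimum. Your starting value is a 32.0 kcal/mol barrier above the reactant at its lowest located minimum, in electronic energy at ωB97M-V/def2-TZVP//B3LYP-D3(BJ)/def2-SVP in the gas phase.

What comes next on the way from the bare electronic energy? The calculation has a 31.4 kcal/mol barrier above the reactant at its lowest located minimum, in electronic energy with zero-point energy at ωB97M-V/def2-TZVP//B3LYP-D3(BJ)/def2-SVP in the gas phase. Going from electronic energy to electronic energy with zero-point energy at B3LYP-D3(BJ)/def2-SVP in the gas phase moves the barrier, counted from the reactant at its lowest located minimum, by 0.6 kcal/mol: the two values count as about the same.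

And the next kind? Here you meet a 30.7 kcal/mol barrier above the reactant at its lowest located minimum, in enthalpy at ωB97M-V/def2-TZVP//B3LYP-D3(BJ)/def2-SVP in the gas phase. Going from electronic energy to enthalpy at B3LYP-D3(BJ)/def2-SVP in the gas phase lowers the barrier, counted from the reactant at its lowest located minimum, by 1.3 kcal/mol.

What is the free energy of activation? It is the gap between the saddle point and the reactant that enters a rate equation.

The harmonic treatment brings a 34.1 kcal/mol barrier above the reactant at its lowest located minimum, in free energy (harmonic, 1 atm) at ωB97M-V/def2-TZVP//B3LYP-D3(BJ)/def2-SVP in the gas phase. Going from electronic energy to free energy (harmonic, 1 atm) at B3LYP-D3(BJ)/def2-SVP in the gas phase raises the barrier, counted from the reactant at its lowest located minimum, by 2.1 kcal/mol. Treat the low modes after Grimme, and you have a 32.8 kcal/mol barrier above the reactant at its lowest located minimum, in free energy (low modes after Grimme, 1 atm) at ωB97M-V/def2-TZVP//B3LYP-D3(BJ)/def2-SVP in the gas phase.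

What about the standard state? For the harmonic treatment, the calculation has a 34.1 kcal/mol barrier above the reactant at its lowest located minimum, in free energy (harmonic, 1 M) at ωB97M-V/def2-TZVP//B3LYP-D3(BJ)/def2-SVP in the gas phase. For the low modes after Grimme, it has a 32.8 kcal/mol barrier above the reactant at its lowest located minimum, in free energy (low modes after Grimme, 1 M) at ωB97M-V/def2-TZVP//B3LYP-D3(BJ)/def2-SVP in the gas phase.

Where does the count start? Each barrier so far runs from one and the same zero, the one named in the convention. The minimum at the reactant end of the path is a starting point of its own, and from it the calculation has a 31.6 kcal/mol barrier above the minimum at the reactant end of the path, in electronic energy at ωB97M-V/def2-TZVP//B3LYP-D3(BJ)/def2-SVP in the gas phase.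

Where does the step lead? The step has a reaction energy that comes to 5.0 kcal/mol between the minima at the two ends of the path, in electronic energy at ωB97M-V/def2-TZVP//B3LYP-D3(BJ)/def2-SVP in the gas phase. It also has a reaction energy that comes to 6.5 kcal/mol between the minima at the two ends of the path, in electronic energy at B3LYP-D3(BJ)/def2-SVP in the gas phase.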